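`CN(C)/[CH:1]=[CH:7]/[CH:5]=[CH2:2].FC(F)[CH:3]=[O:8]`

Six atoms form the ring in which the bonds change at the saddle point: C1, C7, C5, C2, O8 and C3. The reaction as drawn shows where each of them comes from: `CN(C)/[CH:1]=[CH:7]/[CH:5]=[CH2:2].FC(F)[CH:3]=[O:8]>>CN(C)[C@H:1]1[CH:7]=[CH:5][CH2:2][O:8][C@@H:3]1C(F)F`. As drawn, from left to right, this step is a hetero-Diels-Alder reaction of a diene with a heterodienophile. Four of these atoms make up the chain of `[CH2:2]=[CH:5]/[CH:7]=[CH:1]/N(C)C`, where C1 carries the dimethylamino group and C2 is the methylene end. The other two are the carbonyl carbon C3, which carries the difluoromethyl group, and the oxygen O8 of `[O:8]=[CH:3]C(F)F`. Two bonds form, C1-C3 and C2-O8. In the drawn structures C3-O8 drops to a single bond, C1-C7 and C5-C2 drop to single bonds, and C7-C5 rises to a double bond. The transition state is exo, with the difluoromethyl group as the reference group.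

The saddle point and the minima on both sides were optimised at B3LYP-D3(BJ)/def2-SVP. Every other level in this discussion is a single point on those geometries. The discussion concerns this one saddle point and passes no judgement on which level is right. How far does its barrier differ from level to level? In which direction does each change of level take it? And what becomes of the energy between the two sides of the step? What follows is electronic energy at B3LYP-D3(BJ)/def2-SVP in the gas phase, with each barrier counted from the separated molecules, wherever nothing else is named.

The shifts come one level at a time, taken by functional and then by basis set. For the first single point, going from B3LYP-D3(BJ)/def2-SVP to B3LYP-D3(BJ)/def2-TZVP//B3LYP-D3(BJ)/def2-SVP, in electronic energy in the gas phase, raises the barrier, counted from the separated molecules, by 6.8 kcal/mol. For the second, going from B3LYP-D3(BJ)/def2-SVP to PBE0-D3(BJ)/def2-TZVP//B3LYP-D3(BJ)/def2-SVP, in electronic energy in the gas phase, raises the barrier, counted from the separated molecules, by 4.0 kcal/mol. For the third, going from B3LYP-D3(BJ)/def2-SVP to ωB97X-D/6-311+G(d,p)//B3LYP-D3(BJ)/def2-SVP, in electronic energy in the gas phase, raises the barrier, counted from the separated molecules, by 8.2 kcal/mol. For the fourth and last, going from B3LYP-D3(BJ)/def2-SVP to ωB97X-D/def2-TZVP//B3LYP-D3(BJ)/def2-SVP, in electronic energy in the gas phase, raises the barrier, counted from the separated molecules, by 10.3 kcal/mol.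

Now the barriers themselves, in the same sequence and starting from the level of the geometry: level after level on the same structures (the saddle point and the minima on both sides, from B3LYP-D3(BJ)/def2-SVP), the barrier in electronic energy above the separated molecules in the gas phase reads 17.4 kcal/mol at B3LYP-D3(BJ)/def2-SVP, 24.2 kcal/mol at B3LYP-D3(BJ)/def2-TZVP, 21.4 kcal/mol at PBE0-D3(BJ)/def2-TZVP, 25.6 kcal/mol at ωB97X-D/6-311+G(d,p) and 27.7 kcal/mol at ωB97X-D/def2-TZVP.

There remains the product, `CN(C)[C@H]1C=CCO[C@@H]1C(F)F`, set against the two reactants. The step as drawn carries a -23.4 kcal/mol reaction energy in electronic energy between the separate, relaxed molecules of the two sides at B3LYP-D3(BJ)/def2-SVP in the gas phase. The first single point brings a -14.6 kcal/mol reaction energy in electronic energy between the separate, relaxed molecules of the two sides at B3LYP-D3(BJ)/def2-TZVP//B3LYP-D3(BJ)/def2-SVP in the gas phase. Next comes a -24.0 kcal/mol reaction energy in electronic energy between the separate, relaxed molecules of the two sides at PBE0-D3(BJ)/def2-TZVP//B3LYP-D3(BJ)/def2-SVP in the gas phase. The remaining two single points bring a -23.3 kcal/mol reaction energy in electronic energy between the separate, relaxed molecules of the two sides at ωB97X-D/6-311+G(d,p)//B3LYP-D3(BJ)/def2-SVP in the gas phase and a -21.2 kcal/mol reaction energy in electronic energy between the separate, relaxed molecules of the two sides at ωB97X-D/def2-TZVP//B3LYP-D3(BJ)/def2-SVP in the gas phase.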